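`CC(=O)O/[CH:7]=[CH:1]/[C:5](C)=[CH2:6].C[C:3]#[C:4]C#N`

Start from the ring: at the saddle point six reacting atoms stand in a ring, C7, C1, C5, C6, C3 and C4, and the step as drawn is `CC(=O)O/[CH:7]=[CH:1]/[C:5](C)=[CH2:6].C[C:3]#[C:4]C#N>>CC(=O)O[C@H:7]1[CH:1]=[C:5](C)[CH2:6][C:3](C)=[C:4]1C#N`. As drawn, from left to right, this step is a Diels-Alder reaction with an alkyne as the dienophile.

Reading the drawing, C7 carries the oxygen of the ester group, C5 carries a methyl group, and C6 is a methylene end. On the other partner, C3 carries a methyl group and C4 carries the cyano group. Two bonds form, C6-C3 and C7-C4. C1-C5 rises to a double bond. C6-C5 drops to a single bond. C1-C7 drops to a single bond. C3-C4, drawn triple on the left, is drawn double on the right.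

The saddle point and the minima on both sides were optimised at B3LYP-D3(BJ)/def2-SVP, and every other level in these notes is a single point on those geometries. Open questions for my later self: how high is the barrier at the geometry's own level? What does each single-point level do to that number, and in which direction? What reaction energy goes with each level? Energies are given in electronic energy at B3LYP-D3(BJ)/def2-SVP in the gas phase and a barrier is counted from the separated molecules, unless something else is named.

Shifts come ahead of the barriers, one level at a time. Two of the single-point levels share a functional and differ in basis set, and they come first. With B3LYP-D3(BJ)/def2-SVP as the reference, M06-2X/6-31G(d)//B3LYP-D3(BJ)/def2-SVP gives a barrier, counted from the separated molecules, that is 3.7 kcal/mol higher, in electronic energy in the gas phase. Now the other basis set on that same functional. With B3LYP-D3(BJ)/def2-SVP as the reference, M06-2X/def2-TZVP//B3LYP-D3(BJ)/def2-SVP gives a barrier, counted from the separated molecules, that is 7.2 kcal/mol higher, in electronic energy in the gas phase. The remaining level has another functional and another basis set. With B3LYP-D3(BJ)/def2-SVP as the reference, ωB97X-D/6-311+G(d,p)//B3LYP-D3(BJ)/def2-SVP gives a barrier, counted from the separated molecules, that is 7.0 kcal/mol higher, in electronic energy in the gas phase.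

Now the barriers themselves, with the reference level at the head of the line. Keeping the structures of the saddle point and of the minima on both sides as B3LYP-D3(BJ)/def2-SVP gave them, the barrier in electronic energy above the separated molecules in the gas phase is 11.9 kcal/mol at B3LYP-D3(BJ)/def2-SVP, 15.6 kcal/mol at M06-2X/6-31G(d), 19.1 kcal/mol at M06-2X/def2-TZVP and 18.9 kcal/mol at ωB97X-D/6-311+G(d,p).

The two ends of the step get the same treatment, in the same order of levels. The step starts with a -61.9 kcal/mol reaction energy at B3LYP-D3(BJ)/def2-SVP in the gas phase, in electronic energy, between the separate, relaxed molecules of the two sides. Next comes a -65.5 kcal/mol reaction energy at M06-2X/6-31G(d)//B3LYP-D3(BJ)/def2-SVP in the gas phase, in electronic energy, between the separate, relaxed molecules of the two sides. Then there is a -59.6 kcal/mol reaction energy at M06-2X/def2-TZVP//B3LYP-D3(BJ)/def2-SVP in the gas phase, in electronic energy, between the separate, relaxed molecules of the two sides. The last of the four is a -64.6 kcal/mol reaction energy at ωB97X-D/6-311+G(d,p)//B3LYP-D3(BJ)/def2-SVP in the gas phase, in electronic energy, between the separate, relaxed molecules of the two sides.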